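`CC(C)C[CH2:4][S:3][S@:1](C)=[O:6]`

Groups at the reacting atoms, as drawn: C4 is a methylene carbon bearing the isobutyl group, H4 and a second hydrogen; S3 links C4 to S1; S1 is a stereocentre carrying a methyl group and O6. The reaction: `CC(C)C[CH2:4][S:3][S@:1](C)=[O:6]>>CC(C)C[CH:4]=[S:3].C[S:1][OH:6]`.

The step drawn here, read from left to right, is a syn elimination of a thiosulfinate over five centres, giving a thiocarbonyl compound and a sulfenic acid.

H4 passes from C4 to O6: H4-C4 breaks and H4-O6 forms. S3-S1 breaks in the same step. C4-S3 rises to a double bond, and S1-O6 drops to a single bond. One product has C4 as its thiocarbonyl carbon, bearing the isobutyl group and one hydrogen. The other has S1 between the methyl group and the hydroxyl oxygen O6. At the saddle point, H4, C4, S3, S1 and O6 form a ring of five atoms.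

Every barrier here is an electronic energy at B3LYP-D3(BJ)/def2-SVP; no structure was relaxed in a solvent model: each such model acts on the gas-phase geometries as they are; a barrier is counted from the reactant at its lowest located minimum.

For this step a barrier of 17.7 kcal/mol in the gas phase stands beside one of 18.6 kcal/mol in a conductor-like polarizable continuum model of acetonitrile: a change of +0.9 kcal/mol.

Taking the 89 counted steps of the class together, this change of medium moves the barrier by +0.9 kcal/mol in the median; +0.1 kcal/mol to +1.5 kcal/mol covers eight of ten steps; this step is one of the counted; it lies within that span.

For a further step that belongs to this class, add 0.9 kcal/mol to its barrier in the gas phase to estimate the one in the conductor-like model of acetonitrile, in most cases within 0.8 kcal/mol, the span's greatest distance from the median; what the margin covers is the shift's spread among the counted steps, not a model's error; more than half of the median shift is margin here (0.8 kcal/mol of 0.9 kcal/mol): the direction carries to a further step, the size much less so.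

For the step at hand, 17.7 kcal/mol plus 0.9 kcal/mol gives 18.6 kcal/mol, the very value computed in the conductor-like model of acetonitrile, to the tenth; had nothing been added, 0.9 kcal/mol would lie between the two.

How often such an estimate holds was counted on some computed cases of the class; for further cases it may hold less often.

A basis as small as def2-SVP describes oxidised sulfur poorly. On the same geometries the more reliable ωB97M-V/def2-TZVP gives this step a gas-phase barrier of 27.5 kcal/mol.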